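Look at `[H]/[O+:12]=[C-:4]/[C:13]1(O)C(=C)O[C:7]1=O>>C=C1O[C:7](=O)[C:4]([OH:12])=[C:13]1O`, the first reaction, and at `O[C@@H]1[O:8][C@:6]1(O)/[N:14]=[NH+:2]/[CH2-:9]>>OC([OH:8])/[C:6](O)=[N:14]\[N:2]=[CH2:9]`, the second reaction. You see two cases that share no molecule, and each has one molecule on the left of its arrow and one on the right. We take them in turn, and we read each drawing atom by atom before any energy comes in.

Start with the first reaction. What goes in? A ring of four atoms, three carbons and one oxygen. One of the ring carbons is a carbonyl carbon next to the ring oxygen, and the ring is a cyclic ester. That carbonyl carbon is C7. The carbon on the other side of the ring oxygen holds a methylene group through a double bond outside the ring, and nothing happens to it. The remaining ring carbon is C13. It bears a hydroxyl group and a side arm of one carbon, C4. Look at how C4 is drawn: it has a negative formal charge and a double bond to O12, and O12 carries a hydrogen and a positive formal charge.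

What changes? Four bonds do. C7-C4 forms. C7-C13 breaks. The carbonyl carbon lets go of one neighbour and takes hold of the atom next to it. C4-O12 drops to a single bond, and C13-C4 rises to a double bond. Where does that leave the side carbon? Inside the ring. The product has a ring of five atoms; it is still a cyclic ester, and the methylene group is still outside it. New at the end are a double bond in the ring, whose two carbons each bear a hydroxyl group, and a drawing free of formal charges. At the transition state three of the four named atoms form a ring, and a bond that changes lies outside it.

How high is the barrier? For that you need a convention. Each barrier is counted from the minimum at the reactant end of the path; all stand at ωB97M-V/def2-TZVP on geometries from B3LYP-D3(BJ)/def2-SVP in the gas phase. The frequencies at B3LYP-D3(BJ)/def2-SVP give the zero-point and thermal terms; the temperature is 298.15 K. The first reaction's barrier in kcal/mol: electronic energy 5.8; with zero-point energy 5.4; enthalpy 5.0; free energy (harmonic, 1 atm) 6.2; free energy (low modes after Grimme, 1 M) 5.9.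

Now the second reaction. What goes in this time? Again a ring with one oxygen in it, here of three atoms, the other two being carbons. The ring oxygen is O8. One ring carbon bears a hydrogen and a hydroxyl group and keeps all its bonds. The other ring carbon is C6. It bears a hydroxyl group and a chain of three atoms: N14, then N2, then C9. N14 is drawn with a double bond to N2. N2 carries H2 and a positive formal charge, and C9 is a methylene end with a negative formal charge.

Which bonds change? O8-H2 forms, N2-H2 breaks, and C6-O8 breaks. The hydrogen H2 leaves nitrogen for oxygen, and the ring opens at C6. C9-N2 rises to a double bond, N14-N2 drops to a single bond, and C6-N14 rises to a double bond. What is there at the end? An open chain. One carbon now holds two hydroxyl groups, one of them made of O8 and H2, and the formal charges are gone from the drawing.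

For the second reaction, in kcal/mol: 4.3 in electronic energy, 3.9 with zero-point energy, 3.6 as an enthalpy, 4.1 as a free energy (harmonic, 1 atm), 4.1 as a free energy (low modes after Grimme, 1 M).

Put the two drawings side by side. Where are they alike? Each starting molecule has a ring with an oxygen atom in it, each gives up one bond of that ring, each bears hydroxyl groups, and each is drawn with opposite formal charges on neighbouring atoms that the product drawing lacks. Where do they part? One product keeps a ring and the other is a chain; nitrogen appears in one of them alone; and the atom that changes its partner is a carbon in one case and a hydrogen in the other. On that point, one or more of the bonds that form or break in the second reaction end at a hydrogen atom, in the first reaction none does; both start from one molecule and end as one.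

What does zero-point energy do to each barrier? In the calculation, zero-point energy shifts the first reaction's barrier by -0.4 kcal/mol and the second's by -0.4 kcal/mol: the two steps are about the same. And the step beyond the enthalpy? Going from enthalpy to free energy (harmonic, 1 atm) moves the first reaction's barrier by +1.2 kcal/mol and the second's by +0.5 kcal/mol: about the same step in both.

How do the two zero-point steps stand among computed reactions of their own kinds? Among the 4,051 computed reactions from one molecule with no hydrogen among the atoms whose bonds form or break the zero-point step has a median of -1.8 kcal/mol and its first and last tenth at -3.3 kcal/mol and -0.8 kcal/mol: the first reaction's, -0.4 kcal/mol, lies above the last. Next to it, -0.4 kcal/mol is the second reaction's zero-point step; the 2,900 computed reactions from one molecule with a hydrogen among the atoms whose bonds form or break have a median of -3.7 kcal/mol, with the first tenth at -5.5 kcal/mol and the last at -2.6 kcal/mol: it lies above the last.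

What about the standard state? Moving the standard state from 1 atm to 1 M leaves both free-energy barriers as they are: in each reaction one species goes in and one saddle point comes out.

Now to the gap between the two: the first reaction's barrier less the second's is +1.5 kcal/mol in electronic energy and +1.8 kcal/mol in free energy (low modes after Grimme, 1 M): the gap moves by less than 1.0 kcal/mol. Finally, set this pair among pairs of its kind: this pair's two zero-point steps are about the same; in 81 of 100 pairs of this kind the zero-point step is the lower where a hydrogen is among the atoms whose bonds form or break.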